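`O=C1C=CC(=O)N1C[CH:4]=[CH2:5].C[C:8](=[O:10])[O:1][OH:9]`

Notes to self, peracid step. C4 and C5 are the two carbons of the double bond. C5 is a bare methylene end, and C4 carries one hydrogen and a methylene group. That methylene leads to the nitrogen of a five-membered ring with a carbonyl group on either side of the nitrogen. In the peracid, O9 carries H9 and is bonded to O1, and O1 sits on C8, which also holds the carbonyl oxygen O10 and a methyl group. Drawn out, the step is `O=C1C=CC(=O)N1C[CH:4]=[CH2:5].C[C:8](=[O:10])[O:1][OH:9]>>O=C1C=CC(=O)N1C[C@@H:4]1[CH2:5][O:9]1.C[C:8]([OH:10])=[O:1]`. As drawn, from left to right, this step is an epoxidation of an alkene by a peracid (the Prilezhaev reaction).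

O9 goes over to the alkene: C5-O9 and C4-O9 form, O9-O1 breaks, O9-H9 breaks, and H9-O10 forms. So three bonds form and two break. C5-C4 drops to a single bond, O1-C8 rises to a double bond, and C8-O10 drops to a single bond.

The forecaster reasoned that the peracid attacks the double bond as an electrophile. It reasoned that the imide ring would drain electron density from the double bond across the methylene, and that this would raise the barrier of an alkene already slow as a terminal one. It expected nothing on the peracid side to lower the barrier. The forecaster argued that the step trades a weak oxygen-oxygen bond and a carbon-carbon pi bond for two strong carbon-oxygen bonds and an acid. It expected the new three-membered ring to take some of that gain back, and it expected no substituent to shift the result much.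

How high, then? What follows is electronic energy at ωB97M-V/def2-TZVP on geometries from B3LYP-D3(BJ)/def2-SVP in the gas phase, with each barrier counted from the separated molecules, wherever nothing else is named. The step faces a barrier that comes to 24.7 kcal/mol in electronic energy above the separated molecules at ωB97M-V/def2-TZVP//B3LYP-D3(BJ)/def2-SVP in the gas phase. The blind forecast of 19.0 kcal/mol for the barrier in electronic energy above the separated molecules at ωB97M-V/def2-TZVP//B3LYP-D3(BJ)/def2-SVP in the gas phase turned out 5.7 kcal/mol too low.

With zero-point energy in the count, the step shows a barrier that comes to 24.6 kcal/mol in electronic energy with zero-point energy above the separated molecules at ωB97M-V/def2-TZVP//B3LYP-D3(BJ)/def2-SVP in the gas phase. The enthalpy of activation is the heat content of the saddle point minus that of the starting point, with vibrational and thermal terms placed on top of the electronic energy. Next comes a barrier that comes to 24.4 kcal/mol in enthalpy above the separated molecules at ωB97M-V/def2-TZVP//B3LYP-D3(BJ)/def2-SVP in the gas phase. Turning to free energy, the calculation yields a barrier that comes to 36.2 kcal/mol in free energy (harmonic, 1 atm) above the separated molecules at ωB97M-V/def2-TZVP//B3LYP-D3(BJ)/def2-SVP in the gas phase. Treating the low modes differently brings a barrier that comes to 37.6 kcal/mol in free energy (low modes after Grimme, 1 atm) above the separated molecules at ωB97M-V/def2-TZVP//B3LYP-D3(BJ)/def2-SVP in the gas phase. The standard state is the last switch, and in the harmonic treatment it brings a barrier that comes to 34.3 kcal/mol in free energy (harmonic, 1 M) above the separated molecules at ωB97M-V/def2-TZVP//B3LYP-D3(BJ)/def2-SVP in the gas phase. Its partner with the treated low modes is a barrier that comes to 35.7 kcal/mol in free energy (low modes after Grimme, 1 M) above the separated molecules at ωB97M-V/def2-TZVP//B3LYP-D3(BJ)/def2-SVP in the gas phase.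

All of that counts from the separated molecules. The two partners also form a complex at the reactant end of the path, and from that minimum the step faces a barrier that comes to 32.0 kcal/mol in electronic energy above the complex of the two partners at ωB97M-V/def2-TZVP//B3LYP-D3(BJ)/def2-SVP in the gas phase. On the same zero, the treated low modes bring a barrier that comes to 31.3 kcal/mol in free energy (low modes after Grimme, 1 M) above the complex of the two partners at ωB97M-V/def2-TZVP//B3LYP-D3(BJ)/def2-SVP in the gas phase.

Now where the step leads. The geometry level has a reaction energy that comes to -54.6 kcal/mol in electronic energy between the minima at the two ends of the path at B3LYP-D3(BJ)/def2-SVP in the gas phase. The path's two ends show a reaction energy that comes to -54.7 kcal/mol in electronic energy between the minima at the two ends of the path at ωB97M-V/def2-TZVP//B3LYP-D3(BJ)/def2-SVP in the gas phase. The separate molecules show a reaction energy that comes to -49.9 kcal/mol in electronic energy between the separate, relaxed molecules of the two sides at ωB97M-V/def2-TZVP//B3LYP-D3(BJ)/def2-SVP in the gas phase. The blind forecast of -55.0 kcal/mol for the reaction energy in electronic energy between the separate, relaxed molecules of the two sides at ωB97M-V/def2-TZVP//B3LYP-D3(BJ)/def2-SVP in the gas phase turned out 5.1 kcal/mol too low.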